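`C[C:1](C)=[CH:7][CH2:4][O:5][S@@:9](=O)c1ccccc1F`

C1-S9 has to form and C4-O5 has to break in `C[C:1](C)=[CH:7][CH2:4][O:5][S@@:9](=O)c1ccccc1F>>C[C:1](C)([CH:7]=[CH2:4])[S:9](=O)(c1ccccc1F)=[O:5]`. The step drawn here, read from left to right, is a [2,3] rearrangement of an allyl sulfinate to an allyl sulfone.

What is the reactant? An open chain runs from C1 through C7 and C4 to O5 and on to S9. C1 carries two methyl groups and is joined to C7 by a double bond. C7 bears one hydrogen, and C4 is a methylene carbon. S9 is a stereocentre as drawn. It is bonded to O5, to a second oxygen by a double bond, and to a benzene ring. That ring has a fluorine on the carbon next to the one bonded to S9.

What is the product? C1 now bears no hydrogen: its four neighbours are the two methyl carbons, C7 and S9. C7 bears one hydrogen, and C4 is a methylene end. S9 is bonded to C1, to the benzene ring and to two oxygens, one of them O5. With two oxygens drawn alike on it, S9 is no stereocentre in the product.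

What becomes of the bonds in between? C1-C7 drops to a single bond. C7-C4 rises to a double bond. O5-S9 rises to a double bond.

What shape do the reacting atoms take at the saddle point? There they form a ring of five atoms.

Barriers are heights above the reactant at its lowest located minimum; no structure was relaxed in a solvent model: each such model acts on the gas-phase geometries as they are; the level is B3LYP-D3(BJ)/def2-SVP throughout, and the kind of energy is electronic. This step's barrier stands at 30.7 kcal/mol in the gas phase and at 28.8 kcal/mol in a conductor-like polarizable continuum model of toluene; that makes a shift of -1.9 kcal/mol. Among the steps counted for the class, 98 in all, a median shift of -1.7 kcal/mol is found, and a span of -2.4 kcal/mol to -1.4 kcal/mol for eight of ten; this step does not belong to those counted and lies within that span. For a further step that belongs to this class, the estimate of the barrier in the conductor-like model of toluene is the value in the gas phase less 1.7 kcal/mol, plus or minus 0.7 kcal/mol (so far does the span reach from its median); no error of a continuum model is in that margin, only the spread of the shift. On the present step 30.7 kcal/mol less 1.7 kcal/mol comes out at 29.0 kcal/mol; the calculation in the conductor-like model of toluene gives 28.8 kcal/mol; the gap, 0.2 kcal/mol, lies inside the margin; the barrier in the gas phase, left as it is, lies 1.9 kcal/mol from the value computed in the conductor-like model of toluene.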